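Here is a question you can start on before any calculation: what sits on the atoms that react? Take the azide `C=CC[N:6]=[N+:5]=[N-:3]` and the alkyne `c1coc([C:7]#[CH:8])n1`. On the azide, N6 carries a three-carbon chain that ends in a double bond, N3 stands bare at the far end of the nitrogen row, and N5 lies between them. On the alkyne, C8 carries only its hydrogen, and C7 carries the group that we will vary. In this pair that group is oxazol-2-yl, a five-membered ring joined to C7 through the ring carbon that lies between the ring oxygen and the ring nitrogen.

What happens to these atoms? You can see the whole step in one line: `C=CC[N:6]=[N+:5]=[N-:3].c1coc([C:7]#[CH:8])n1>>C=CC[n:6]1[n:5][n:3][c:7](-c2ncco2)[cH:8]1`. Two bonds form, N6-C8 and N3-C7. The product carries a five-membered ring built from N6, N5, N3, C7 and C8, with the chain on N6, the hydrogen on C8 and the oxazol-2-yl group on C7. Every member of this series uses the same azide and forms these two bonds.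

So what changes from member to member? Only the group on C7, the carbon that bonds to N3. The other three alkynes are `[CH:8]#[C:7]C(F)F`, with the difluoromethyl group, `[CH:8]#[C:7]c1cccc(F)c1`, with the 3-fluorophenyl group, and `[CH:8]#[C:7]c1ccccc1F`, with the 2-fluorophenyl group. You can sort them by what is joined to C7. Three members, oxazol-2-yl, 3-fluorophenyl and 2-fluorophenyl, join C7 to a ring atom. The difluoromethyl member joins it to an open-chain carbon bearing two fluorines and one hydrogen. The two fluorophenyl members share a six-membered carbon ring and differ in the place of the fluorine: in the 2-fluorophenyl group it stands on the ring carbon next to the one attached to C7, and in the 3-fluorophenyl group it stands one ring carbon on from there.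

What would you guess for the barriers from these drawings alone? The forecaster reasoned that two things should help: electron withdrawal that pulls the alkyne's empty orbital down toward the azide's filled one, and pi-conjugation at C7. It expected that the oxazol-2-yl group would do both best and would give the lowest barrier. The forecaster judged that the 3-fluorophenyl group would come next, with aryl conjugation and a mild inductive pull. It thought that the fluorine of the 2-fluorophenyl group would repel the approaching N3 and would place that member a little above the 3-fluorophenyl member. The forecaster argued that the difluoromethyl group would withdraw electrons but would offer no pi system at C7, and that this member should have the highest barrier.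

Now to the calculation, and to how its energies are meant: unless the sentence names something else, read every energy as electronic energy at ωB97M-V/def2-TZVP on geometries from B3LYP-D3(BJ)/def2-SVP in the gas phase and every barrier as measured from the separated molecules. As to the sequence of the four barriers, the blind forecast that the barriers would rise in the order the oxazol-2-yl member, the 3-fluorophenyl member, the 2-fluorophenyl member and the difluoromethyl member does not hold: in rising order of the barrier in electronic energy above the separated molecules at ωB97M-V/def2-TZVP//B3LYP-D3(BJ)/def2-SVP in the gas phase: the difluoromethyl member, 16.7 kcal/mol; the oxazol-2-yl member, 18.5 kcal/mol; the 2-fluorophenyl member, 19.6 kcal/mol, and the 3-fluorophenyl member, 20.0 kcal/mol, about the same. The spread of those values comes to a range of 3.3 kcal/mol between the lowest and the highest value of the barrier in electronic energy above the separated molecules at ωB97M-V/def2-TZVP//B3LYP-D3(BJ)/def2-SVP in the gas phase in the series. Beside it stands a range of 3.1 kcal/mol between the lowest and the highest value of the barrier in electronic energy above the separated molecules at B3LYP-D3(BJ)/def2-SVP in the gas phase in the series.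

What else changes along with these values? Take one quantity at a time, beginning with the reaction energy. In rising order of the reaction energy in electronic energy between the separate, relaxed molecules of the two sides at ωB97M-V/def2-TZVP//B3LYP-D3(BJ)/def2-SVP in the gas phase: the difluoromethyl member, -80.1 kcal/mol; the oxazol-2-yl member, -78.9 kcal/mol; the 2-fluorophenyl member, -77.7 kcal/mol; the 3-fluorophenyl member, -76.1 kcal/mol. Does the reaction energy go along with the barrier here?

Among the four members, in every pair that differs in both, the lower barrier in electronic energy above the separated molecules at ωB97M-V/def2-TZVP//B3LYP-D3(BJ)/def2-SVP in the gas phase goes with the lower reaction energy between the separate, relaxed molecules of the two sides.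

Now to the saddle point itself, and to the terms you will need there. By bond order is meant the Wiberg bond order in the IAO basis, by charge the IAO charge, at B3LYP-D3(BJ)/def2-SVP. How far have the new bonds come at that point? The transition state is early in all four members. On average the two forming bonds stand at 21% of their change in bond order at the transition state of the difluoromethyl member, and on average the two forming bonds stand at 21% of their change in bond order at the transition state of the oxazol-2-yl member. For the two fluorophenyl members, on average the two forming bonds stand at 21% of their change in bond order at the transition state of the 3-fluorophenyl member, and on average the two forming bonds stand at 22% of their change in bond order at the transition state of the 2-fluorophenyl member.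

And how evenly do N6-C8 and N3-C7 form? N6-C8 and N3-C7 are about equally far along at the transition state of the oxazol-2-yl member, and at the transition state of the 3-fluorophenyl member, N6-C8 and N3-C7 are about equally far along. The difluoromethyl member joins them: at the transition state of the difluoromethyl member, N6-C8 and N3-C7 are about equally far along. As one number for each member, the calculation assigns a synchronicity of 0.94 at the transition state of the difluoromethyl member, a synchronicity of 0.93 at the transition state of the 3-fluorophenyl member and a synchronicity of 0.88 at the transition state of the oxazol-2-yl member. Completing the set is a synchronicity of 0.85 at the transition state of the 2-fluorophenyl member.

Last come the charges, and here the contrast is between members. On C8, the alkyne carbon with the hydrogen, the calculation finds a charge of -0.15 e on C8 at the transition state of the difluoromethyl member and a charge of -0.15 e on C8 at the transition state of the oxazol-2-yl member. The two fluorophenyl members carry a charge of -0.17 e on C8 at the transition state of the 2-fluorophenyl member and a charge of -0.19 e on C8 at the transition state of the 3-fluorophenyl member. Move one atom along to C7, which carries the varied group: in rising order of the charge on C7 at the transition state: the difluoromethyl member, -0.10 e, and the oxazol-2-yl member, -0.09 e, about the same; the 2-fluorophenyl member, -0.06 e, and the 3-fluorophenyl member, -0.06 e, about the same. Does the charge on C7 go along with the barrier here?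

Among the four members, in every pair that differs in both, the lower barrier in electronic energy above the separated molecules at ωB97M-V/def2-TZVP//B3LYP-D3(BJ)/def2-SVP in the gas phase goes with the more negative charge on C7 at the transition state; in one further pair the barrier differs though that charge does not.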